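`C[C:1]1=[N+:6]([O-:2])CCC1.CO[C:9]#[C:8]C`

The ring in which the bonds change has five atoms, C1, C8, C9, O2 and N6, and it reaches across both molecules of this reaction: `C[C:1]1=[N+:6]([O-:2])CCC1.CO[C:9]#[C:8]C>>CO[C:9]1=[C:8](C)[C@:1]2(C)CCC[N:6]2[O:2]1`.

The first molecule is a cyclic nitrone. Its ring has five atoms, three of them methylene carbons. C1 is the ring carbon double-bonded to N6, and it carries a methyl group. N6 carries O2 outside the ring, with a positive formal charge on N6 and a negative one on O2. One methylene group sits next to C1, another next to N6. The second molecule is an alkyne, with the triple bond between C8 and C9, a methoxy group on C9 and a methyl group on C8.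

C1-C8 forms, joining the ring carbon to the methyl-bearing alkyne carbon, and O2-C9 forms, joining the oxygen to the methoxy-bearing one. C1-N6 drops to a single bond and C8-C9 goes from triple to double. What is new in the product is a second ring of five atoms, sharing one bond with the old ring. In it C1 is a saturated carbon, C9 bears two oxygens on its double bond to C8, and N6 and O2 carry no formal charge.

The numbers of 57 reactions of our own computing, each, as drawn, a 1,3-dipolar cycloaddition of a nitrone to an alkyne, stand together on a card (a summary in numbers, counted over reactions of one class) of this reaction's class; they all pair a nitrone with a disubstituted alkyne. The setting: electronic energy, ωB97M-V/def2-TZVP//B3LYP-D3(BJ)/def2-SVP, the gas phase; a barrier is measured from the separated molecules. Eight of ten barriers of the card lie between 6.5 kcal/mol and 14.5 kcal/mol; the median is 12.0 kcal/mol. For a member left out, the estimate by the others' median lies 2.3 kcal/mol from its calculated barrier on the mean; it comes within two kcal/mol for 61% of the members. Made without this reaction, the estimate is 11.9 kcal/mol. Computed for this reaction itself, the barrier is 13.4 kcal/mol. That lies inside the span of the card's middle eight tenths. The estimate stands 1.5 kcal/mol too low, which is smaller than the 2.3 kcal/mol that the card errs by on the mean. At the saddle point, for C1-C8 eight of ten of the card's reactions have 2.07 Å to 2.28 Å, the card estimates 2.20 Å, and the calculation gives 2.24 Å; for O2-C9 eight of ten of the card's reactions have 2.02 Å to 2.32 Å, the card estimates 2.12 Å, and the calculation gives 2.16 Å.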